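Two molecules meet, `CC(=O)[N-:2][N+:1](C)=[CH2:3]` and `Clc1ccc([C:8]#[CH:5])cc1`, and the groups on their reacting atoms can be read straight off. In the first, N2 carries a formal negative charge and an acetyl group, and its neighbour N1 carries a formal positive charge, a methyl group and a double bond to C3, a bare methylene end. In the second, C8 and C5 share a triple bond; C8 bears the chlorophenyl group and C5 bears a hydrogen.

The step as drawn is `CC(=O)[N-:2][N+:1](C)=[CH2:3].Clc1ccc([C:8]#[CH:5])cc1>>CC(=O)[N:2]1[N:1](C)[CH2:3][C:8](c2ccc(Cl)cc2)=[CH:5]1`. The step drawn here, read from left to right, is a 1,3-dipolar cycloaddition of an azomethine imine to an alkyne. Two bonds form, C3-C8 and N2-C5, so the methylene end joins the carbon with the chlorophenyl group, and the nitrogen with the acetyl group joins the carbon with the hydrogen. C3-N1 drops to a single bond, and C8-C5 ends as a double bond. The product is a five-membered ring with the two nitrogens bonded to each other.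

For a chemist planning this, two things stay open. How high is the barrier to this step? And how much of that number hangs on the level of theory used to get it? The saddle point and the minima on both sides were optimised at B3LYP-D3(BJ)/def2-SVP in the gas phase. Every other level here is a single point on those geometries. Unless something else is named, barriers are counted from the separated molecules and given in electronic energy, in the gas phase, at B3LYP-D3(BJ)/def2-SVP.

Begin with a change of basis set alone. For the first single point, from B3LYP-D3(BJ)/def2-SVP to B3LYP-D3(BJ)/6-31G(d)//B3LYP-D3(BJ)/def2-SVP the barrier, counted from the separated molecules, moves by 0.2 kcal/mol: the two values count as about the same; both barriers are in electronic energy in the gas phase. For the second, from B3LYP-D3(BJ)/def2-SVP to B3LYP-D3(BJ)/def2-TZVP//B3LYP-D3(BJ)/def2-SVP the barrier, counted from the separated molecules, rises by 3.6 kcal/mol; both barriers are in electronic energy in the gas phase. Next come two other functionals with that same basis set. For the third single point, from B3LYP-D3(BJ)/def2-SVP to PBE0-D3(BJ)/def2-TZVP//B3LYP-D3(BJ)/def2-SVP the barrier, counted from the separated molecules, rises by 1.7 kcal/mol; both barriers are in electronic energy in the gas phase. For the fourth, from B3LYP-D3(BJ)/def2-SVP to M06-2X/def2-TZVP//B3LYP-D3(BJ)/def2-SVP the barrier, counted from the separated molecules, rises by 5.7 kcal/mol; both barriers are in electronic energy in the gas phase. The last single point pairs another functional with the basis set of the geometries. There, from B3LYP-D3(BJ)/def2-SVP to ωB97X-D/def2-SVP//B3LYP-D3(BJ)/def2-SVP the barrier, counted from the separated molecules, rises by 2.5 kcal/mol; both barriers are in electronic energy in the gas phase.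

Now the barriers themselves, in the same order. The starting point of all these shifts is an 8.1 kcal/mol barrier at B3LYP-D3(BJ)/def2-SVP in the gas phase, in electronic energy, above the separated molecules. The first single point gives a 7.9 kcal/mol barrier at B3LYP-D3(BJ)/6-31G(d)//B3LYP-D3(BJ)/def2-SVP in the gas phase, in electronic energy, above the separated molecules. The second returns an 11.7 kcal/mol barrier at B3LYP-D3(BJ)/def2-TZVP//B3LYP-D3(BJ)/def2-SVP in the gas phase, in electronic energy, above the separated molecules. With the third, the step carries a 9.8 kcal/mol barrier at PBE0-D3(BJ)/def2-TZVP//B3LYP-D3(BJ)/def2-SVP in the gas phase, in electronic energy, above the separated molecules. The fourth comes to a 13.8 kcal/mol barrier at M06-2X/def2-TZVP//B3LYP-D3(BJ)/def2-SVP in the gas phase, in electronic energy, above the separated molecules. The fifth yields a 10.6 kcal/mol barrier at ωB97X-D/def2-SVP//B3LYP-D3(BJ)/def2-SVP in the gas phase, in electronic energy, above the separated molecules.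

How does the product side stand against the starting molecules, in the same order? The figure to start from is a reaction energy of -66.2 kcal/mol at B3LYP-D3(BJ)/def2-SVP in the gas phase, in electronic energy, between the separate, relaxed molecules of the two sides. The first single point gives a reaction energy of -66.0 kcal/mol at B3LYP-D3(BJ)/6-31G(d)//B3LYP-D3(BJ)/def2-SVP in the gas phase, in electronic energy, between the separate, relaxed molecules of the two sides. The second returns a reaction energy of -57.7 kcal/mol at B3LYP-D3(BJ)/def2-TZVP//B3LYP-D3(BJ)/def2-SVP in the gas phase, in electronic energy, between the separate, relaxed molecules of the two sides. With the third, the step carries a reaction energy of -68.5 kcal/mol at PBE0-D3(BJ)/def2-TZVP//B3LYP-D3(BJ)/def2-SVP in the gas phase, in electronic energy, between the separate, relaxed molecules of the two sides. The fourth comes to a reaction energy of -61.4 kcal/mol at M06-2X/def2-TZVP//B3LYP-D3(BJ)/def2-SVP in the gas phase, in electronic energy, between the separate, relaxed molecules of the two sides. The fifth yields a reaction energy of -72.5 kcal/mol at ωB97X-D/def2-SVP//B3LYP-D3(BJ)/def2-SVP in the gas phase, in electronic energy, between the separate, relaxed molecules of the two sides.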